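A: Take the step as drawn: `FC(F)(F)c1ccc(N2C[C:6](=[O+:5][O-:8])C2)cc1>>FC(F)(F)c1ccc(N2C[C:6]3(C2)[O:8][O:5]3)cc1`. C6 sits in a four-membered ring and is bonded to two methylene groups. The ring nitrogen lies across the ring from C6, two bonds away through either methylene group, and it carries a phenyl ring with a trifluoromethyl group in the para position.

B: And the reacting atoms themselves?

A: C6 bears O5 through a double bond. O5 carries the formal positive charge, and O8, bonded only to O5, carries the formal negative charge. C6 has no hydrogen on it.

As drawn, from left to right, this step is a closure of a carbonyl oxide to a dioxirane.

B: Which bonds have to change?

A: C6-O8 forms and closes a three-membered ring of C6, O5 and O8. C6-O5 drops to a single bond. One bond forms, none breaks as drawn, and both formal charges vanish. C6 ends up as the spiro centre shared by the two rings.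

B: Then the open questions. How long is the new bond at the saddle point, and how far along is it? How much of the double bond is left? Is this one stretch of bond change, or does the path pass through separate phases?

A: The bond orders are of Wiberg's kind, in the IAO basis and the charges are IAO charges, at B3LYP-D3(BJ)/def2-SVP. The optimised structure shows C6-O8 at 1.97 Å at the transition state, set against C6-O8 at 1.37 Å at the product end of the path. The two bonds at C6 carry a bond order of 0.38 for C6-O8 at the transition state and a bond order of 1.42 for C6-O5. C6-O8 has covered 11% of the way to its product bond order. The transition state is early. Along the path the bonds change in one stage.

B: Is it a genuine saddle point?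

A: The structure has a single imaginary frequency of 467i cm-1.

B: In the drawing O8 is the negative end, and C6 is bonded to the positive O5. What happens to the charge on these two atoms on the way to the saddle point?

A: For the carbon, the calculation pairs a charge of 0.31 e on C6 at the reactant end of the path with a charge of 0.43 e on C6 at the transition state. For the oxygen, it pairs a charge of -0.44 e on O8 at the reactant end of the path with a charge of -0.41 e on O8 at the transition state.

B: How high is the barrier, and where does the step end?

A: What follows is electronic energy at ωB97M-V/def2-TZVP on geometries from B3LYP-D3(BJ)/def2-SVP in the gas phase, with each barrier counted from the reactant at its lowest located minimum, wherever nothing else is named. The step has a 16.0 kcal/mol barrier above the reactant at its lowest located minimum, in electronic energy at ωB97M-V/def2-TZVP//B3LYP-D3(BJ)/def2-SVP in the gas phase. At its end stands a reaction energy of -29.0 kcal/mol between the reactant and the product, each at its lowest located minimum, in electronic energy at ωB97M-V/def2-TZVP//B3LYP-D3(BJ)/def2-SVP in the gas phase.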